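`C[C:2](=[O:8])[CH2:6][B:3](Cl)Cl>>C[C:2]([O:8][B:3](Cl)Cl)=[CH2:6]`

`CS[B:3](SC)[CH2:6][C:2](C)=[O:8]>>CS[B:3](SC)[O:8][C:2](C)=[CH2:6]`

Each of the two reactions drawn here, read from left to right, is a 1,3-shift of boron from carbon to oxygen in an alpha-boryl ketone.

The single change between the two structures lies on B3: the chloro member carries two chlorine atoms there, and the methylthio member carries two methylthio groups, each attached through its sulfur atom. Each reactant is a ketone in which the carbonyl carbon C2 bears a methyl group and the oxygen O8, and is joined to the methylene carbon C6, the atom that holds the boron. In both reactions the B3-O8 bond forms and the B3-C6 bond breaks. The changed groups therefore stand directly on an atom that gains one bond and loses another. C2-O8 drops to a single bond, and C6-C2 rises to a double bond. The products are alkenes with a terminal methylene at C6, and O8 links C2 to the boron, which retains its two original groups.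

A barrier means, for both members, the height above the reactant at its lowest located minimum; the level B3LYP-D3(BJ)/def2-SVP and the gas phase apply to every barrier here; the geometries come from B3LYP-D3(BJ)/def2-SVP for both kinds of energy, the harmonic frequencies from the same level; which barrier is the lower is said only for gaps over 1.0 kcal/mol; a free energy here means 298.15 K and an ideal gas at 1 atm for every molecule.

The chloro member comes to a barrier of 13.3 kcal/mol in electronic energy, the methylthio member to one of 27.7 kcal/mol; the gap is 14.4 kcal/mol, and the lower barrier is the chloro member's.

For the chloro member the barrier in free energy is 14.1 kcal/mol, for the methylthio member it is 25.8 kcal/mol, a gap of 11.7 kcal/mol with the chloro member as the lower.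

The barriers move by +0.8 kcal/mol for the chloro member and by -1.9 kcal/mol for the methylthio member between electronic energy and free energy: the gap (the methylthio member's barrier less the chloro member's) goes from +14.4 kcal/mol to +11.7 kcal/mol and so moves by 2.7 kcal/mol.

Among 30 counted pairs that 35 reactions of the class form, a single barrier moves by a median of 1.4 kcal/mol, the gap of a pair by a median of 1.0 kcal/mol, signs left aside; eight of ten gaps stay within 2.0 kcal/mol; 23 of the pairs have a gap that is called in electronic energy: in free energy the order is kept in 19 of these, turned round in none and too close to call in 4; the class's count takes in this pair too.

With a further pair of the class in view, the gap in free energy is estimated as the gap in electronic energy, plus or minus 2.0 kcal/mol in eight cases of ten; a barrier by itself moves by 1.4 kcal/mol in the median, more than a gap (1.0 kcal/mol) but less than twice as far; the 2.0 kcal/mol comes from the spread of the gaps' moves and says nothing of the error of the harmonic treatment.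

The gap of this pair moves by 2.7 kcal/mol, which lies beyond the 2.0 kcal/mol that covers eight cases of ten; the chloro member has the lower barrier in electronic energy and in free energy alike: the order holds.

How often such an estimate holds was counted on some computed cases of the class; for further cases it may hold less often.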